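At the reactant end of the path every bond of the starting ring is in place, and the molecule is still `O=c1onc(CCC(F)(F)F)o1`. The reaction as drawn, with labels on the reacting atoms, is `O=[c:4]1[o:3][n:7][c:1]([CH2:5]CC(F)(F)F)[o:6]1>>O=[C:4]=[O:3].FC(F)(F)C[CH2:5][N:7]=[C:1]=[O:6]`. The step drawn here, read from left to right, is a loss of carbon dioxide from a dioxazolone to an isocyanate (the Lossen type).

I start by walking round the drawing. The reactant is built on a five-membered ring of two carbons and three heteroatoms. Starting from the carbonyl carbon C4, the ring runs through O3, N7, C1 and O6, and O6 closes back onto C4. C4 carries one further oxygen, doubly bonded and outside the ring; that atom has no label. N7 has O3 and C1 as its two neighbours and bears no group of its own. C1 is the one ring atom with a substituent, a side chain that begins at the methylene carbon C5. The next carbon along is a second methylene, and that carbon bears a trifluoromethyl group. The trifluoromethyl group is therefore bonded to the carbon next to C5, and the reacting atoms themselves carry nothing but this chain and the outer oxygen on C4.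

Now the bonds. One bond forms and three break. C5-N7 forms, which places the chain on nitrogen. C5-C1 breaks, which takes the chain off the ring carbon. N7-O3 breaks, and C4-O6 breaks, and those two cuts open the ring at both sides of the O3 and C4 pair. Two further bonds change their order: O3-C4 rises to a double bond, and C1-O6 rises to a double bond.

What comes away is C4 with O3 and the outer oxygen, the carbon dioxide `O=C=O`. What remains is the isocyanate `[O:6]=[C:1]=[N:7][CH2:5]CC(F)(F)F`, where C1 stands between N7 and O6 and the chain sits on N7 through C5. The second methylene and the trifluoromethyl group come through with their own bonds untouched.

All of this is one drawn step with four bonds forming or breaking. How much of that change has been made at the saddle point, and where does this step stand among its own class?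

Energies are electronic, at B3LYP-D3(BJ)/def2-SVP in the gas phase, counted from the minimum at the reactant end of the path; how far a bond has come means the share made of its change in Wiberg bond order between the path's two ends. This step's barrier is 38.4 kcal/mol and its reaction energy -44.5 kcal/mol. The saddle point has C5-N7 at 2.21 Å (bond order 0.14), C5-C1 at 1.56 Å (bond order 0.82), N7-O3 at 1.92 Å (bond order 0.35) and C4-O6 at 2.27 Å (bond order 0.14). At the saddle point the four forming and breaking bonds have come 46% of their way on the mean; its class, 65 steps computed alike, has a median of 45%, with eight of ten from 44% to 46%: this step lies at the upper edge of that span. Of these steps the half with a reaction energy of -46.0 kcal/mol or under has its saddle points at a median of 45%, the other half at 46%: in this class the two halves do not part clearly; this step is of the less downhill half. Beside two other classes computed alike, from the most downhill on, each with its median reaction energy and the median of how far the bonds have come at its saddle points: this step's own class, 65 steps: -46.0 kcal/mol, 45%; 37 steps of the kind a transfer of two hydrogens from formic acid to an imine, drawn as one step: -17.3 kcal/mol, 50%; 152 steps of the kind a [1,5]-sigmatropic shift of a silyl group around a cyclopentadiene ring: +1.4 kcal/mol, 51%.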